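The question is what barrier, what lengths for the two forming bonds and what kind of transition state belong to the step below. The forecaster could see the structures, the bonds that change, the level and the medium; it could see no number of the calculation.

The step is `C[CH:2]=[N+:4]=[N-:1].c1coc([C:5]#[CH:7])n1>>C[C@H:2]1[N:4]=[N:1][CH:7]=[C:5]1c1ncco1`. As drawn, from left to right, this step is a 1,3-dipolar cycloaddition of a diazo compound to an alkyne. Partner A is `C[CH:2]=[N+:4]=[N-:1]`, which bears N1, C2 and N4, and partner B is `[CH:7]#[C:5]c1ncco1`, which bears C5 and C7.

In partner A, C2 carries a methyl group and a hydrogen and is double-bonded to N4, which is double-bonded to the terminal N1. In partner B, C5 carries the oxazole ring and is triple-bonded to C7, which carries a hydrogen. Every atom of both molecules ends up in the product. The two bonds that form are C2-C5 and N1-C7, and they close a ring of five atoms: C2, N4, N1, C7 and C5. In the product, C2-N4 drops to a single bond, C2 is a stereocentre, and C5 and C7 are joined by a double bond, with the oxazole ring still on C5.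

The forecaster reasoned that the methyl group on C2 should make C2 the nucleophilic end of partner A. It reasoned that the oxazole ring should polarize the alkyne and make C5 the natural acceptor for C2, which is probably mistaken, since this electron-withdrawing ring should make the far carbon, C7, the electrophilic one. Taking C5 as the acceptor, the forecaster thought that C2-C5 would carry the main orbital interaction. It expected C2-C5 to be considerably more advanced than N1-C7 at the transition state. Both forming bonds should be long there, and N1-C7 should be the longer of the two. The forecaster pictured the alkyne as only slightly bent at that point. It reasoned that a strongly exergonic step would go with an early transition state. The forecaster expected the oxazole ring to ease the addition compared with an unactivated alkyne. It expected the alkyne to stay less reactive than a matched alkene, and it expected a large entropic penalty for bringing two molecules together. It guessed a length for each forming bond and a value for the barrier, and it guessed that the transition state would be early.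

Now the calculation, beginning with the height of the climb. To fix the terms, here the level is ωB97M-V/def2-TZVP//B3LYP-D3(BJ)/def2-SVP in the gas phase, energies are told in free energy (low modes after Grimme, 1 M) and a barrier is measured from the separated molecules, save where something else is named. The path has a single stage. The calculation gives a 20.9 kcal/mol barrier at ωB97M-V/def2-TZVP//B3LYP-D3(BJ)/def2-SVP in the gas phase, in free energy (low modes after Grimme, 1 M), above the separated molecules. The blind forecast of 22.0 kcal/mol for the barrier in free energy (low modes after Grimme, 1 M) above the separated molecules at ωB97M-V/def2-TZVP//B3LYP-D3(BJ)/def2-SVP in the gas phase was 1.1 kcal/mol too high, which counts as a hit. Over the whole step it reports a reaction energy of -47.3 kcal/mol at ωB97M-V/def2-TZVP//B3LYP-D3(BJ)/def2-SVP in the gas phase, in free energy (low modes after Grimme, 1 M), between the separate, relaxed molecules of the two sides.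

Next comes the geometry. The optimised structure has a C2-C5 distance of 2.28 Å at the transition state, which compares with a C2-C5 distance of 1.50 Å at the product end of the path. The blind forecast of 2.20 Å for C2-C5 at the transition state was 0.08 Å too short, which counts as a hit. The other new bond shows an N1-C7 distance of 2.34 Å, which compares with an N1-C7 distance of 1.42 Å at the product end of the path. The blind forecast of 2.60 Å for N1-C7 at the transition state was 0.26 Å too long.

How far have the bonds come? To put numbers on that, by bond order is meant the Wiberg bond order in the IAO basis, by charge the IAO charge, at B3LYP-D3(BJ)/def2-SVP. Between the two molecules, partner A has given up 0.16 e of charge at the transition state, and partner B has taken up 0.16 e of charge at the transition state. Among the bonds of the two partners, the structure shows a C2-N4 bond order of 1.33 at the transition state, a C5-C7 bond order of 2.49 and an N4-N1 bond order of 2.29. For the new bonds, the bond order of C2-C5 at the transition state, 0.27, and that of N1-C7, 0.25, are about the same. C2-C5 stands at 27% of its change in bond order at the transition state, and N1-C7 stands at 21% of its change in bond order. The two bonds are more evenly advanced than the forecaster expected. The two forming bonds have made 24% of their change in bond order on average. The blind forecast that the transition state would be early holds: this is an early transition state.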